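`C=[N:7][CH2:4][C:6](C)(C)[OH:3]`

What does it cost to make N7 and O3 trade carbons? I write the reaction down: `C=[N:7][CH2:4][C:6](C)(C)[OH:3]>>C=[N:7][C:6](C)(C)[CH2:4][OH:3]`. Now I read it. In the reactant, C4 is a methylene carbon carrying N7, and C6 carries two methyl groups and O3. In the product, those two heteroatoms have changed places. C4 and C6 stay joined. The double bond from N7 to its methylene end stands on both sides, and O3 keeps its hydrogen. So I list what changes. C6-O3 breaks. C4-N7 breaks. C6-N7 forms. C4-O3 forms. That makes two bonds lost and two gained.

Does all of this happen in one move, or does something lie in between? The path has a single stage. I take that and go to the geometry. The reacting atoms form a ring of four atoms at the transition state.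

I need reference points for the lengths. The breaking bonds start as C6-O3 at 1.43 Å at the reactant end of the path and C4-N7 at 1.44 Å. The forming bonds end as C6-N7 at 1.46 Å at the product end of the path and C4-O3 at 1.41 Å. And at the saddle point? There I find lengths of 2.31 Å for C6-N7 and 1.87 Å for C4-O3 and 2.03 Å for C6-O3 and 2.16 Å for C4-N7 at the transition state.

How far has each bond come? I need a measure for that. By bond order is meant the Wiberg bond order in the IAO basis, by charge the IAO charge. I take the breaking pair now: C4-N7 stands at 72% of its change in bond order at the transition state, and C6-O3 stands at 68% of its change in bond order. Do these two travel as a pair? Yes: along the path C4-N7 and C6-O3 change together. Next, the forming pair: C4-O3 stands at 43% of its change in bond order at the transition state, and C6-N7 stands at 21% of its change in bond order. What about the sequence? Along the path C6-N7 lags behind C4-N7, and along the path C6-N7 lags behind C6-O3.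

Where does the saddle point lie between the two ends? On average the four forming and breaking bonds stand at 51% of their change in bond order at the transition state, and this is a central transition state.

What happens to the charge on the two atoms that migrate? N7 shows a charge of -0.25 e on N7 at the reactant end of the path and a charge of -0.41 e on N7 at the transition state. O3 shows a charge of -0.54 e on O3 at the reactant end of the path and a charge of -0.64 e on O3 at the transition state.

Now I can settle the price. Barriers are counted from the minimum at the reactant end of the path; unless something else is named they are given in electronic energy, in the gas phase, at B3LYP-D3(BJ)/def2-SVP. The calculation gives a barrier of 97.1 kcal/mol in electronic energy above the minimum at the reactant end of the path at B3LYP-D3(BJ)/def2-SVP in the gas phase. Where does the step end? It closes with a 3.6 kcal/mol reaction energy in electronic energy between the minima at the two ends of the path at B3LYP-D3(BJ)/def2-SVP in the gas phase.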